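A forecast for this step could draw on the two structures, the list of bonds that change, the level and the medium. Nothing on energies, lengths or the position of the transition state was open to it. The reaction as drawn is `[H]/[N:9]=[C:6]1/[CH:7]=[C:4](C)O[C:5]1=C>>C=[C:5]1O[C:4]1(C)[CH:7]=[C:6]=[NH:9]`.

The reactant is a five-membered ring of C4, C5, C6, C7 and one oxygen. C5 carries an exocyclic methylene, and C6 carries an exocyclic imine whose nitrogen, N9, bears one hydrogen. C7 and C4 share the double bond inside the ring, and C4 also bears the methyl group. The oxygen stays bonded to C4 and C5 on both sides of the arrow. In the product, C4, C5 and the oxygen make up a three-membered ring, and C5 still has its methylene. C4 now holds the methyl group and a chain running through C7 and C6 to N9, with cumulated double bonds along it. Reading the drawn bonds, C5-C6 breaks and a new bond C5-C4 forms, while C4-C7 drops to a single bond and C6-C7 rises to a double bond. No hydrogen changes its place.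

The forecaster reasoned that this is a formal shift of carbon across three atoms. It judged such a migration to be geometrically awkward. The forecaster pictured C5 half-bonded to both ends of the fragment at the transition state. It thought the process would come close to a homolytic stretching of C5-C6. The forecaster reasoned that the step should be endothermic, since a five-membered ring gives way to a three-membered one and an imine to a ketenimine. The forecaster reasoned that late transition states go with endothermic steps, and it concluded that this one would look like the product. From this picture C5-C6 was expected to be long at the transition state, and C5-C4 was expected to be fairly short already. The forecaster reasoned that the barrier would have to carry both the difficulty of the shift and the energy cost of the step.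

The energies come next. What follows is electronic energy at M06-2X/def2-TZVP on geometries from B3LYP-D3(BJ)/def2-SVP in the gas phase wherever nothing else is named, with each barrier counted from the minimum at the reactant end of the path. For the step as a whole the calculation gives a reaction energy of 43.3 kcal/mol in electronic energy between the minima at the two ends of the path at M06-2X/def2-TZVP//B3LYP-D3(BJ)/def2-SVP in the gas phase. The climb itself amounts to a barrier of 91.3 kcal/mol in electronic energy above the minimum at the reactant end of the path at M06-2X/def2-TZVP//B3LYP-D3(BJ)/def2-SVP in the gas phase. The blind forecast of 50.0 kcal/mol for the barrier in electronic energy above the minimum at the reactant end of the path at M06-2X/def2-TZVP//B3LYP-D3(BJ)/def2-SVP in the gas phase came out 41.3 kcal/mol too low.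

The geometry of the shift is the following question. The optimised structures have C5-C4 measuring 1.44 Å at the product end of the path, and alongside it C5-C4 measuring 1.72 Å at the transition state. The forecast of 2.02 Å for C5-C4 came out 0.30 Å too long. The bond on the other side of C5 shows C5-C6 measuring 1.50 Å at the reactant end of the path and C5-C6 measuring 2.03 Å at the transition state. The forecast of 2.20 Å for C5-C6 came out 0.17 Å too long.

Lengths give one view of the structure, and the electron distribution gives another. By bond order is meant the Wiberg bond order in the IAO basis, by charge the IAO charge, at B3LYP-D3(BJ)/def2-SVP. The two bonds of the shift carry a bond order of 0.56 for C5-C4 at the transition state and a bond order of 0.39 for C5-C6. Along the chain from C4 to N9 the calculation has a bond order of 1.46 for C6-C7, a bond order of 1.96 for C6-N9 and a bond order of 1.24 for C4-C7. The migrating carbon has 0.17 e on C5 at the reactant end of the path and 0.12 e on C5 at the transition state. The atom it leaves has 0.14 e on C6 at the reactant end of the path and 0.20 e on C6 at the transition state. The atom it reaches has 0.24 e on C4 at the reactant end of the path and 0.28 e on C4 at the transition state.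

How far have the two bonds come? C5-C4 has made 57% of its change in bond order, and C5-C6 has made 61% of its change in bond order. On average the two forming and breaking bonds stand at 59% of their change in bond order. C5-C6 and C5-C4 are about equally far along at the transition state. Along the reaction coordinate, the path has a single stage. The blind forecast that the transition state would be late does not hold: the transition state is central.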